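Notes to self on `C[CH:4](C)[C:8](=[O:3])[NH2:1]>>[H]/[N:1]=[C:8]1\[O:3][C:4]1(C)C.[H][H]`. Start from the drawing of `C[CH:4](C)[C:8]([NH2:1])=[O:3]`. C4 is a tertiary carbon: it carries two methyl groups, H4 and the carbonyl carbon C8. C8 is double-bonded to O3 and single-bonded to N1, and N1 carries H1 plus a second hydrogen that stays put. The products are `[H]/[N:1]=[C:8]1\[O:3][C:4]1(C)C`, a three-membered ring of C4, C8 and O3 with an imine nitrogen outside the ring, and `[H][H]`.

Bookkeeping: C4-H4 breaks and N1-H1 breaks. H4-H1 forms and C4-O3 forms. In the drawing C8-O3 drops to a single bond and C8-N1 rises to a double bond. The reacting atoms form a six-membered ring at the saddle point.

What would one expect from the structures alone? The forecaster reasoned that two strong bonds to hydrogen have to be given up while the new hydrogen molecule still pays back nothing, and it reasoned that the small ring and the lost amide stabilisation would add further cost. The forecaster pictured H4 leaving as a hydride-like particle and H1 as a protic partner. It reasoned that the hydride should be well detached for the pairing to begin, so C4-H4 was expected to have travelled further than N1-H1. The nitrogen end was expected to be only moderately stretched.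

Now the geometry of the saddle point. The optimised structure has 0.87 Å for H4-H1 and 2.11 Å for C4-O3 and 1.88 Å for C4-H4 and 1.63 Å for N1-H1 at the transition state. For reference, the starting minimum shows C4-H4 measuring 1.10 Å at the reactant end of the path and N1-H1 measuring 1.01 Å. On the carbon side, the blind forecast of 1.55 Å for C4-H4 at the transition state was 0.33 Å too short. The forecast of 1.32 Å for N1-H1 was 0.31 Å too short.

How far has each bond come? A convention for what comes next: by bond order is meant the Wiberg bond order in the IAO basis, by charge the IAO charge. In the calculation C4-H4 has covered 81% of the way to its product bond order at the transition state, and N1-H1 has covered 78% of the way to its product bond order. Between these two, the blind forecast that C4-H4 would be further along than N1-H1 at the transition state does not hold: at the transition state, C4-H4 and N1-H1 are about equally far along. The forming bonds are another matter: H4-H1 has covered 67% of the way to its product bond order at the transition state, while C4-O3 has covered 34% of the way to its product bond order. As for the sequence, along the path C4-O3 lags behind C4-H4. Where does the saddle point lie overall? This is a late transition state.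

Which motion carries the system across? The vibrational analysis yields a single imaginary frequency of 989i cm-1; of the stretching of the four forming and breaking bonds in the imaginary mode, C4-H4 makes up 48%, and of the stretching of the four forming and breaking bonds in the imaginary mode, N1-H1 makes up 40%.

Finally the energies. Convention: energies are given in electronic energy at B3LYP-D3(BJ)/def2-SVP in the gas phase, unless something else is named, and a barrier is counted from the minimum at the reactant end of the path. The step ends at a reaction energy of 68.2 kcal/mol in electronic energy between the minima at the two ends of the path at B3LYP-D3(BJ)/def2-SVP in the gas phase. The climb comes out as a barrier in electronic energy above the minimum at the reactant end of the path at B3LYP-D3(BJ)/def2-SVP in the gas phase that comes to 95.3 kcal/mol. To close the ledger, the blind forecast of 98.0 kcal/mol for the barrier in electronic energy above the minimum at the reactant end of the path at B3LYP-D3(BJ)/def2-SVP in the gas phase was 2.7 kcal/mol too high.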